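Which bonds have to be made and broken, between which labelled atoms, in `CC[C:5]1=[CH:2][CH:7]=[CH:4]C1.O=[N+]([O-])[CH:8]=[CH2:9]>>CC[C@@:5]12C[C@@H:4]([CH:7]=[CH:2]1)[CH2:9][C@H:8]2[N+](=O)[O-]`?

The step drawn here, read from left to right, is a Diels-Alder reaction.

C5-C8 and C4-C9 have to be made, and these are the two new bonds of the product side; no bond breaks outright. In the diene `CC[C:5]1=[CH:2][CH:7]=[CH:4]C1`, an ethyl-substituted cyclopentadiene, the ring has five carbons: C5, C2, C7, C4 and an unlabelled methylene carbon that joins C4 to C5. Its double bonds are C5-C2 and C7-C4, on either side of the single bond C2-C7. The dienophile `[CH2:9]=[CH:8][N+](=O)[O-]` is nitroethene, with the double bond C8-C9. On the product side C5-C2 drops to a single bond, C7-C4 drops to a single bond and C8-C9 drops to a single bond, and C2-C7 rises to a double bond. The product `CC[C@@:5]12[CH:2]=[CH:7][C@@H:4]([CH2:9][C@H:8]1[N+](=O)[O-])C2` is bicyclic: a six-membered ring runs through C5, C2, C7, C4, C9 and C8, and the unlabelled methylene carbon bridges C4 and C5. Among the reacting atoms, C5 carries the ethyl group, C8 carries the nitro group, C9 is a methylene end, and C4 carries one hydrogen. C5, C4 and C8 are drawn with defined configuration in the product.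

The two levels differ in how the energy is computed, not in the structures: the geometries are those of B3LYP-D3(BJ)/def2-SVP; electronic energies in the gas phase are used throughout; by reaction energy is meant the difference between the separate, relaxed molecules of the two sides.

This step's reaction energy is -31.3 kcal/mol at M06-2X/def2-TZVP and -34.3 kcal/mol at ωB97M-V/def2-TZVP: the reaction energy shifts by -3.0 kcal/mol.

Over 4,069 counted steps of this class, the shift has its median at -2.7 kcal/mol; -4.1 kcal/mol to -1.8 kcal/mol holds eight of ten; this step is among those counted and lies inside that span.

Given a further step of the class, take 2.7 kcal/mol off the value at M06-2X/def2-TZVP, and the result estimates that step's reaction energy at ωB97M-V/def2-TZVP; 1.4 kcal/mol is the margin, that span's farthest reach from its median; the margin is on the shift between the two levels alone, not on how accurate either level is.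

For this step the rule yields -31.3 kcal/mol less 2.7 kcal/mol, that is -34.0 kcal/mol; the value computed at ωB97M-V/def2-TZVP is -34.3 kcal/mol; the difference, 0.3 kcal/mol, is inside the margin.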